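In `NC[C:5](=O)[CH2:8][CH3:6]>>NC[CH:5]=O.[CH2:6]=[CH2:8]`, the bonds C6-H6 and C8-C5 break, the bond C5-H6 forms, and C8-C6 rises to a double bond. Read from the structures, H6 passes from the methyl carbon C6 to the carbonyl carbon C5. The ethyl group on C5 departs as `[CH2:6]=[CH2:8]`. C5 keeps its oxygen and its aminomethyl arm and ends up as the aldehyde carbon of `NC[CH:5]=O`. At the saddle point the reacting atoms form a ring of four atoms: C5, C8, C6 and H6.

The saddle point and the minima on both sides were optimised at B3LYP-D3(BJ)/def2-SVP in gas phase, and every other level discussed here is a single point on those geometries. Two questions stand open for this one step. How high is the saddle point at the level of the optimisation? And how far does that number differ when the energies are taken at other levels?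

Unless something else is named, an energy here is an electronic energy at B3LYP-D3(BJ)/def2-SVP in the gas phase, and a barrier is counted from the minimum at the reactant end of the path. The climb to the saddle point comes to a barrier of 79.4 kcal/mol in electronic energy above the minimum at the reactant end of the path at B3LYP-D3(BJ)/def2-SVP in the gas phase. The step as a whole carries a 26.8 kcal/mol reaction energy in electronic energy between the minima at the two ends of the path at B3LYP-D3(BJ)/def2-SVP in the gas phase.

The next level keeps the basis set and leaves out the dispersion term. What does the saddle point come to there? The single points yield a barrier of 80.0 kcal/mol in electronic energy above the minimum at the reactant end of the path at B3LYP/def2-SVP//B3LYP-D3(BJ)/def2-SVP in the gas phase. For the two ends of the path they yield a 25.7 kcal/mol reaction energy in electronic energy between the minima at the two ends of the path at B3LYP/def2-SVP//B3LYP-D3(BJ)/def2-SVP in the gas phase. The dispersion term has its own entry in this account: at B3LYP-D3(BJ)/def2-SVP, in electronic energy, the D3(BJ) dispersion term moves the barrier, counted from the minimum at the reactant end of the path, by 0.5 kcal/mol, which counts as about the same.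

Another functional and another basis set arrive together in the level after that. What does the same step cost there? The single points yield a barrier of 81.0 kcal/mol in electronic energy above the minimum at the reactant end of the path at M06-2X/def2-TZVP//B3LYP-D3(BJ)/def2-SVP in the gas phase. The step as a whole then carries a 27.4 kcal/mol reaction energy in electronic energy between the minima at the two ends of the path at M06-2X/def2-TZVP//B3LYP-D3(BJ)/def2-SVP in the gas phase. Set against the level of the optimisation, in electronic energy in the gas phase, the change from B3LYP-D3(BJ)/def2-SVP to M06-2X/def2-TZVP//B3LYP-D3(BJ)/def2-SVP raises the barrier, counted from the minimum at the reactant end of the path, by 1.6 kcal/mol.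

One further level remains to be taken up. How high is the saddle point with these energies? The single points yield a barrier of 82.2 kcal/mol in electronic energy above the minimum at the reactant end of the path at ωB97M-V/def2-TZVP//B3LYP-D3(BJ)/def2-SVP in the gas phase. The two ends of the path stand at a 27.4 kcal/mol reaction energy in electronic energy between the minima at the two ends of the path at ωB97M-V/def2-TZVP//B3LYP-D3(BJ)/def2-SVP in the gas phase. Set against the level of the optimisation once more, in electronic energy in the gas phase, the change from B3LYP-D3(BJ)/def2-SVP to ωB97M-V/def2-TZVP//B3LYP-D3(BJ)/def2-SVP raises the barrier, counted from the minimum at the reactant end of the path, by 2.8 kcal/mol.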